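The first molecule, `C[C:2]#[N+:6][CH2-:8]`, has a methyl group on C2, then N6, then C8 with two hydrogens. N6 carries a formal plus charge and C8 a formal minus charge. The second molecule, `COC[C:3]1=[CH:5]CCC1`, has a ring of five carbons. Its double bond joins C3 to C5. C3 carries the methoxymethyl group, and C5 carries one hydrogen.

Which atoms can meet? Two bonds form on either path, and the two ends of the first molecule can go onto the double bond in two ways. The methoxymethyl-bearing carbon at unsubstituted carbon path is drawn `C[C:2]#[N+:6][CH2-:8].COC[C:3]1=[CH:5]CCC1>>COC[C@:3]12CCC[C@H:5]1[C:2](C)=[N:6][CH2:8]2`. It forms C2-C5 and C8-C3. The methoxymethyl-bearing carbon at substituted carbon path is drawn `C[C:2]#[N+:6][CH2-:8].COC[C:3]1=[CH:5]CCC1>>COC[C@:3]12CCC[C@H:5]1[CH2:8][N:6]=[C:2]2C`. It forms C2-C3 and C8-C5. On both, C2-N6 drops from a triple to a double bond, C3-C5 drops to a single bond, and C3 ends up with four carbon neighbours.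

Which way round should the ends go? The forecaster pictured the first molecule as a dipole with two unlike ends. The forecaster reasoned that the bare methylene end C8 would be strongly nucleophilic. The forecaster thought that the methyl-bearing end C2 would be the less reactive one. The forecaster assumed that the methoxymethyl group would polarise the alkene only weakly. The choice should then rest on which end builds the carbon at C3. The forecaster argued that C2 on C3 would bring the two most substituted centres together. The forecaster judged that C8 on C3 would give each substituted centre an open partner. The forecaster expected that the methoxymethyl-bearing carbon at unsubstituted carbon path would have the lower barrier.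

Unless something else is named, barriers are counted from the separated molecules and given in electronic energy, in the gas phase, at ωB97M-V/def2-TZVP//B3LYP-D3(BJ)/def2-SVP. On the two barriers, the blind forecast that the methoxymethyl-bearing carbon at unsubstituted carbon path would have the lower barrier does not hold: the barrier in electronic energy above the separated molecules at ωB97M-V/def2-TZVP//B3LYP-D3(BJ)/def2-SVP in the gas phase on the methoxymethyl-bearing carbon at unsubstituted carbon path, 7.1 kcal/mol, and that on the methoxymethyl-bearing carbon at substituted carbon path, 6.7 kcal/mol, are about the same.

How wide is the gap between the two saddle points? The barrier in electronic energy above the separated molecules at ωB97M-V/def2-TZVP//B3LYP-D3(BJ)/def2-SVP in the gas phase of the methoxymethyl-bearing carbon at substituted carbon path and that of the methoxymethyl-bearing carbon at unsubstituted carbon path lie 0.4 kcal/mol apart, which counts as about the same. For the fork itself, the methoxymethyl-bearing carbon at substituted carbon path and the methoxymethyl-bearing carbon at unsubstituted carbon path lie too close to name a winner.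

What do the two sides come to once the new rings are closed? In the calculation, the reaction energy in electronic energy between the separate, relaxed molecules of the two sides at ωB97M-V/def2-TZVP//B3LYP-D3(BJ)/def2-SVP in the gas phase on the methoxymethyl-bearing carbon at unsubstituted carbon path, -80.0 kcal/mol, is lower than that on the methoxymethyl-bearing carbon at substituted carbon path, -78.8 kcal/mol.

What do the transition states look like? By bond order is meant the Wiberg bond order in the IAO basis, by charge the IAO charge, at B3LYP-D3(BJ)/def2-SVP. The optimised structures place them on the path: the transition state is early in both paths.

Does one new bond outrun the other at either saddle point? At the transition state of the methoxymethyl-bearing carbon at unsubstituted carbon path, C2-C5 and C8-C3 are about equally far along, and C8-C5 and C2-C3 are about equally far along at the transition state of the methoxymethyl-bearing carbon at substituted carbon path. Across the pair, the two paths are about the same in the mean share of their change in bond order that the two forming bonds have made, the charge on C2, the charge on C8 and the synchronicity, all at the transition state.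

What remains to compare? The two carbons of the old double bond do, each read at the saddle point of its path. The path that joins C8 to C3 shows C5 with a charge of -0.15 e at the transition state of the methoxymethyl-bearing carbon at unsubstituted carbon path and C3 with a charge of -0.05 e. The path that joins C8 to C5 shows C5 with a charge of -0.18 e at the transition state of the methoxymethyl-bearing carbon at substituted carbon path and C3 with a charge of -0.02 e.

What do the two barriers look like with the method used for the geometries? The barrier in electronic energy above the separated molecules at B3LYP-D3(BJ)/def2-SVP in the gas phase on the methoxymethyl-bearing carbon at unsubstituted carbon path, 3.7 kcal/mol, and that on the methoxymethyl-bearing carbon at substituted carbon path, 3.4 kcal/mol, are about the same.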